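Which bonds change when this ketene meets this aldehyde, and how large is the barrier of that step?

Start with the groups that sit on the reacting atoms in `C[CH:4]=[C:3]=O.COC[CH:7]=[O:5]>>COC[C@H:7]1[C@@H:4](C)[C:3](=O)[O:5]1`. In the ketene `C[CH:4]=[C:3]=O`, C4 carries a methyl group and one hydrogen. Its neighbour C3 carries the ketene oxygen through a double bond and is joined to C4 through a second double bond, and it bears no hydrogen and no carbon group of its own. In the aldehyde `COC[CH:7]=[O:5]`, C7 carries one hydrogen, the double bond to O5, and a methylene group. That methylene group carries a methoxy group, which places an ether oxygen two bonds away from C7. O5 bears nothing beyond its double bond to C7.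

The step drawn here, read from left to right, is a [2+2] cycloaddition of a ketene with a carbonyl compound to a beta-lactone.

Now follow the atoms as they are labelled. C4-C7 forms, joining the ketene carbon that carries the methyl group to the carbonyl carbon of the aldehyde. C3-O5 forms, joining the ketene carbon that carries the oxygen to the aldehyde oxygen. C4-C3 drops to a single bond, and C7-O5 drops to a single bond. As drawn, no bond breaks outright, no hydrogen moves and no atom leaves, so the product holds every atom of both molecules. The methoxy group and its methylene link appear unchanged on the right-hand side.

The product `COC[C@H:7]1[C@@H:4](C)[C:3](=O)[O:5]1` holds a new four-membered ring of C3, C4, C7 and O5. C3 keeps its oxygen as a carbonyl group, C4 bears the methyl group and one hydrogen, and C7 bears the methoxymethyl chain and one hydrogen, with C4 and C7 each drawn as a stereocentre.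

B3LYP-D3(BJ)/def2-SVP, gas phase, for energies, geometries and harmonic frequencies alike; in this class two molecules meet at the saddle point, and both barriers count from the separated molecules.

The energy that vibrations keep at absolute zero, the zero-point energy, differs between starting point and saddle point: that difference is added.

19.1 kcal/mol in electronic energy, 20.7 kcal/mol with zero-point energy: a correction of +1.6 kcal/mol.

380 reactions counted for the class: a median correction of +1.6 kcal/mol, four in five between +1.2 kcal/mol and +1.9 kcal/mol.

Among these reactions a correction of +1.6 kcal/mol brought the electronic barrier to the one with zero-point energy, within a margin of 0.4 kcal/mol, in at least four cases in five.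

Here: 19.1 kcal/mol plus 1.6 kcal/mol makes 20.7 kcal/mol, against 20.7 kcal/mol computed: 0.0 kcal/mol apart, inside the margin.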